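The two substrates, `[CH2:1]=[CH:4][C@@H:5]([O:6][C:8](=[CH2:3])OC)C1CC1` and `[CH2:1]=[CH:4][C@@H:5]([O:6][C:8](=[CH2:3])OC)C(C)=O`, share one frame as drawn. O6 links C5 to C8, C8 carries a methoxy group and a double bond to the methylene carbon C3, and C5 carries the vinyl unit of C4 and C1. The reaction is `CO[C:8]([O:6][C@@H:5](C1CC1)[CH:4]=[CH2:1])=[CH2:3]>>CO[C:8](=[O:6])[CH2:3][CH2:1]/[CH:4]=[CH:5]/C1CC1`, and the acetyl member runs through the same labelled atoms. The C3-C1 bond forms and O6-C5 breaks. C8-O6 and C5-C4 each rise to a double bond, while C3-C8 and C4-C1 each drop to a single bond. The one change is the group on C5, an atom that loses a bond: cyclopropyl in one member, acetyl in the other. The transition states considered are boat forms of a ring of six reacting atoms, and the acetyl member's has the acetyl carbonyl turned s-cis to the developing C5-C4 double bond.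

From the structures one would expect cleavage of O6-C5 to run ahead of formation of C3-C1. The forecaster reasoned that the fragment of C1, C4 and C5 would carry a share of positive charge. A group on C5 able to donate into that centre should lower the barrier, and one that pulls electron density away should raise it. The cyclopropyl ring should stabilise that centre through overlap of its bent ring bonds with the developing empty orbital at C5. The forecaster judged that the acetyl carbonyl would withdraw electron density from C5 and that its conjugation with the allyl terminus would be weak at the transition state. The forecaster concluded that the cyclopropyl member would have the lower barrier and gave a size for the gap between the two.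

What follows is electronic energy at ωB97M-V/def2-TZVP on geometries from B3LYP-D3(BJ)/def2-SVP in the gas phase wherever nothing else is named, with each barrier counted from the reactant at its lowest located minimum. The blind forecast that the cyclopropyl member would have the lower barrier holds: the barrier in electronic energy above the reactant at its lowest located minimum at ωB97M-V/def2-TZVP//B3LYP-D3(BJ)/def2-SVP in the gas phase for the acetyl member, 26.1 kcal/mol, is higher than that for the cyclopropyl member, 24.9 kcal/mol. On the size of the gap, the blind forecast of 3.0 kcal/mol for the gap by which the cyclopropyl member would lie below the other, both barriers taken in electronic energy above the reactant at its lowest located minimum at ωB97M-V/def2-TZVP//B3LYP-D3(BJ)/def2-SVP in the gas phase, came out 1.8 kcal/mol too large, which counts as a hit. The barrier in electronic energy above the reactant at its lowest located minimum at ωB97M-V/def2-TZVP//B3LYP-D3(BJ)/def2-SVP in the gas phase of the acetyl member lies 1.2 kcal/mol above that of the cyclopropyl member.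

Next comes the transition state of each member. Bond orders are Wiberg bond orders in the IAO basis and charges are IAO charges, at B3LYP-D3(BJ)/def2-SVP. The bond to ask about is O6-C5, the one that C5 loses, and beside it C3-C1. At the transition state of the cyclopropyl member, O6-C5 is further along than C3-C1, and at the transition state of the acetyl member, O6-C5 is further along than C3-C1. The two members are about the same in the share of its change in bond order that C3-C1 has made, the share of its change in bond order that O6-C5 has made, the charge on O6 and the charge on C1, all at the transition state. Along the path, the transition state is early in both members.

C5 bears the group that was changed. On that atom, the charge on C5 at the transition state of the cyclopropyl member, 0.04 e, is more positive than that at the transition state of the acetyl member, -0.02 e. At one end of the new bond, the cyclopropyl member shows C3 with a charge of -0.39 e at the transition state of the cyclopropyl member, and the acetyl member shows C3 with a charge of -0.37 e at the transition state of the acetyl member.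

The products are `CO[C:8](=[O:6])[CH2:3][CH2:1]/[CH:4]=[CH:5]/C1CC1` and `CO[C:8](=[O:6])[CH2:3][CH2:1]/[CH:4]=[CH:5]/C(C)=O`, each with the group from C5 now on the C5-C4 double bond. For the step as a whole, the reaction energy in electronic energy between the separate, relaxed molecules of the two sides at ωB97M-V/def2-TZVP//B3LYP-D3(BJ)/def2-SVP in the gas phase for the acetyl member, -38.2 kcal/mol, is lower than that for the cyclopropyl member, -36.8 kcal/mol. Last comes the pair of barriers from the method that supplied the geometries: the barrier in electronic energy above the reactant at its lowest located minimum at B3LYP-D3(BJ)/def2-SVP in the gas phase for the cyclopropyl member, 19.6 kcal/mol, and that for the acetyl member, 18.8 kcal/mol, are about the same.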